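In `COc1ccc([C:1]#[N+:2][CH2-:9])cc1` the carbon C1 carries a para-methoxyphenyl ring and is joined through N2 to the methylene end C9, which is drawn with a negative charge next to a positive nitrogen. In `FC(F)(F)[CH:8]=[CH2:7]` the trifluoromethyl group stands on C8, while C7 is an unsubstituted methylene end. On the way to `COc1ccc([C:1]2=[N:2][CH2:9][C@H:8](C(F)(F)F)[CH2:7]2)cc1` the new bonds C1-C7 and C9-C8 form, so a five-membered ring closes.

How high should the climb be? The forecaster reasoned that the ylide is a strongly nucleophilic dipole with its filled orbital concentrated at the carbanion-like end, which is probably the wrong end, since in such a nitrile ylide that orbital is usually largest on the nitrile carbon C1. It reasoned that the trifluoromethyl group brings the vacant orbital of the alkene down, and that the methoxy group sharpens the match. From that probably mistaken placing of the filled orbital, the orbital coefficients were thought to lean mildly toward the other pairing of ends, so the barrier was expected to be low without being the lowest possible.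

How much energy should come out? The forecaster argued that a charge-separated species and one pi bond are traded for two sigma bonds and an imine. It expected a strongly negative reaction energy, with a supposed loss of conjugation to the aryl ring expected to take a little away, though that premise is mistaken, since the aryl ring stays conjugated with the imine in the product.

One convention comes before any energy: unless something else is named, an energy here is an electronic energy at ωB97M-V/def2-TZVP on geometries from B3LYP-D3(BJ)/def2-SVP in the gas phase, and a barrier is counted from the separated molecules. For the saddle point the calculation finds a barrier in electronic energy above the separated molecules at ωB97M-V/def2-TZVP//B3LYP-D3(BJ)/def2-SVP in the gas phase that comes to 0.4 kcal/mol. On the height of the climb, the blind forecast of 7.0 kcal/mol for the barrier in electronic energy above the separated molecules at ωB97M-V/def2-TZVP//B3LYP-D3(BJ)/def2-SVP in the gas phase was 6.6 kcal/mol too high. The ring closure comes with a -81.6 kcal/mol reaction energy in electronic energy between the separate, relaxed molecules of the two sides at ωB97M-V/def2-TZVP//B3LYP-D3(BJ)/def2-SVP in the gas phase. The blind forecast of -55.0 kcal/mol for the reaction energy in electronic energy between the separate, relaxed molecules of the two sides at ωB97M-V/def2-TZVP//B3LYP-D3(BJ)/def2-SVP in the gas phase was 26.6 kcal/mol too high.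

What does the kind of energy do to this number? With zero-point energy the same saddle point has a barrier in electronic energy with zero-point energy above the separated molecules at ωB97M-V/def2-TZVP//B3LYP-D3(BJ)/def2-SVP in the gas phase that comes to 1.3 kcal/mol, and the enthalpy version is a barrier in enthalpy above the separated molecules at ωB97M-V/def2-TZVP//B3LYP-D3(BJ)/def2-SVP in the gas phase that comes to 1.0 kcal/mol. The harmonic free energy yields a barrier in free energy (harmonic, 1 atm) above the separated molecules at ωB97M-V/def2-TZVP//B3LYP-D3(BJ)/def2-SVP in the gas phase that comes to 13.6 kcal/mol.

What is the treatment of low modes after Grimme? Each vibration's entropy is placed between that of a harmonic oscillator and that of a free rotor, closer to the rotor the softer the vibration, while zero-point energy and enthalpy stay harmonic. Treated this way, the step has a barrier in free energy (low modes after Grimme, 1 atm) above the separated molecules at ωB97M-V/def2-TZVP//B3LYP-D3(BJ)/def2-SVP in the gas phase that comes to 14.9 kcal/mol. At the other standard state it is a barrier in free energy (low modes after Grimme, 1 M) above the separated molecules at ωB97M-V/def2-TZVP//B3LYP-D3(BJ)/def2-SVP in the gas phase that comes to 13.1 kcal/mol.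

From where else can one count? The two partners form a complex, and from it the calculation reports a barrier in electronic energy above the complex of the two partners at ωB97M-V/def2-TZVP//B3LYP-D3(BJ)/def2-SVP in the gas phase that comes to 4.2 kcal/mol.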